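`O=[C:3]1[CH2:8][C@H:4](C(F)(F)F)[CH2:1]1`

C8-C4 breaks, C1-C3 breaks, C8-C3 rises to a double bond, and C4-C1 rises to a double bond, all in the same step. One molecule goes in and two come out. Written with labels on the reacting atoms, the reaction is `O=[C:3]1[CH2:8][C@H:4](C(F)(F)F)[CH2:1]1>>O=[C:3]=[CH2:8].FC(F)(F)[CH:4]=[CH2:1]`.

The starting material, `O=C1CC(C(F)(F)F)C1`, is a ketone whose carbonyl carbon is part of a four-membered carbon ring. With its labels it is `O=[C:3]1[CH2:8][C@H:4](C(F)(F)F)[CH2:1]1`. C3 is the carbonyl carbon, and the oxygen on it lies outside the ring. C3 has two ring neighbours, C8 and C1, and each of these is a methylene carbon with two hydrogens and no other group. C4 is bonded to both C8 and C1. It carries one hydrogen and the trifluoromethyl group. That group sits directly on a reacting atom, and it is the one substituent on the ring apart from the carbonyl oxygen. Its three fluorines are all on the group's own carbon, which is not among the reacting atoms.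

The ring opens into two separate molecules, each made from one pair of neighbouring ring atoms. C3 and C8 leave as `[CH2:8]=[C:3]=O`, the parent ketene: the oxygen stays on C3, C8 keeps its two hydrogens, and this product holds no fluorine. C4 and C1 leave as `[CH2:1]=[CH:4]C(F)(F)F`, an alkene. The trifluoromethyl group stays on C4, which keeps its one hydrogen, and C1 becomes the methylene end of the double bond, with its two hydrogens. The substituent ends up on the alkene, on the same carbon that carried it in the ring, and the carbonyl oxygen ends up in the ketene.

32 reactions that we have computed ourselves make up a card of this reaction's class: each, as drawn, a [2+2] cycloreversion of a cyclobutanone to a ketene and an alkene, each with a path that joins its two ends; all of them start from a 2-substituted cyclobutanone or a 3-substituted cyclobutanone. A barrier counts from the minimum at the reactant end of the path; all energies are electronic, at ωB97M-V/def2-TZVP//B3LYP-D3(BJ)/def2-SVP in the gas phase. The card's median barrier is 55.2 kcal/mol, and eight of ten of its barriers lie between 49.3 kcal/mol and 58.6 kcal/mol. Tried on its own members, each left out in turn, the median of the others misses the calculated barrier by 3.6 kcal/mol on the mean; 41% of these estimates lie within two kcal/mol. For this reaction the estimate, the median of the other members, is 55.1 kcal/mol. The barrier from the calculation itself is 63.2 kcal/mol. This barrier lies over the upper end of the span in which eight of ten of the card's barriers lie. The estimate is 8.1 kcal/mol too low; this miss is larger than the card's mean error, 3.6 kcal/mol. At the saddle point, for C8-C4 the card's middle eight tenths run from 2.46 Å to 2.65 Å, the card's estimate is 2.58 Å, the calculated length 2.52 Å; for C1-C3 the card's middle eight tenths run from 1.68 Å to 1.81 Å, the card's estimate is 1.73 Å, the calculated length 1.79 Å. The saddle point is central, judged by how far the bond changes have come.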